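Start from the starting diene as drawn, `Brc1ccc([C:6]2=[CH:5][CH:3]=[CH:4]C[CH2:7]2)cc1`. It is a six-membered carbon ring that carries a para-bromophenyl group on C6. C6 is doubly bonded to C5, C5 is singly bonded to C3, and C3 is doubly bonded to C4. On the other side of C6 sits C7, a saturated ring carbon that bears H7. One further saturated carbon links C7 and C4 and closes the ring. The aryl group is attached to C6 alone; the two carbons that trade the hydrogen, C7 and C4, have only ring neighbours and hydrogens.

The product is `Brc1ccc([C:6]2=[CH:7]C[CH2:4][CH:3]=[CH:5]2)cc1`. To get there, H7-C7 breaks and H7-C4 forms. C7-C6 rises to a double bond and C5-C3 rises to a double bond. C6-C5 drops to a single bond and C3-C4 drops to a single bond. The ring keeps its size and still holds two neighbouring double bonds, now with C4 as a saturated carbon.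

What would one expect from the drawings alone? The forecaster reasoned that the hydrogen would cross from one end of the five-carbon array to the other in a single pericyclic event. It expected no intermediate on the way. The forecaster pictured the hydrogen roughly midway between the two end carbons at the top, so that the loss of the old bond and the making of the new one would go hand in hand. The forecaster judged the two ends of the reaction to be close in energy, and it reasoned that the transition state should therefore sit near the middle. The forecaster thought that the aryl group would change the top of the path only slightly, since it stands on neither carbon that exchanges the hydrogen. For the height, the forecaster argued that the ring should keep the two end carbons apart, so that the hydrogen would have a costly gap to bridge.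

Two conventions come ahead of the numbers. For the energies, unless something else is named, an energy here is an electronic energy at B3LYP-D3(BJ)/def2-SVP in the gas phase, and a barrier is counted from the minimum at the reactant end of the path. For the bonds, the bond orders are of Wiberg's kind, in the IAO basis.

Now follow H7. Near the reactant end the thing to look at is its distance to each of its two carbon partners: at 7% of the stretch of the path in which the bonds change the electronic energy at B3LYP-D3(BJ)/def2-SVP in the gas phase is 21.4 kcal/mol above the minimum at the reactant end of the path, with H7-C4 at 1.99 Å (bond order 0.05), H7-C7 at 1.13 Å (0.86). What does the top of the path cost? The calculation finds a barrier in electronic energy above the minimum at the reactant end of the path at B3LYP-D3(BJ)/def2-SVP in the gas phase that comes to 44.6 kcal/mol. A single-point energy on the same geometries yields a barrier in electronic energy above the minimum at the reactant end of the path at ωB97M-V/def2-TZVP//B3LYP-D3(BJ)/def2-SVP in the gas phase that comes to 45.2 kcal/mol. On the height, the blind forecast of 37.0 kcal/mol for the barrier in electronic energy above the minimum at the reactant end of the path at B3LYP-D3(BJ)/def2-SVP in the gas phase was 7.6 kcal/mol too low.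

Where on the path does that top lie? The blind forecast that the transition state would be central holds: judged by how far the bond changes have come, the transition state is central. As to the sequence of the two bonds to H7, the forecast that the two bonds would change together along the path holds: along the path H7-C7 and H7-C4 change together. Regarding the profile as a whole, the forecast that the path would run in one stage holds: the path runs in one stage.

The place to look next is the product end, again at H7 and its two carbons: at 93% of the stretch of the path in which the bonds change the electronic energy at B3LYP-D3(BJ)/def2-SVP in the gas phase is 22.3 kcal/mol above the minimum at the reactant end of the path, with H7-C4 at 1.13 Å (bond order 0.86), H7-C7 at 2.01 Å (0.05).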